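Which bonds change in the reaction `[CH2:7]=[S+:3][O-:1].C[C:6]#[C:8]c1cccc(C#N)c1>>C[C:6]1=[C:8](c2cccc(C#N)c2)[O:1][S:3][CH2:7]1`, and how high is its barrier?

On the left, C7 is a methylene end with two hydrogens, double-bonded to S3. S3 bears a formal positive charge and a single bond to O1, and O1 bears a formal negative charge, so the three atoms make an open chain with C7 and O1 as its two ends. In the other reactant, C6 and C8 are joined by a triple bond. C6 bears a methyl group. C8 bears a phenyl ring, and that ring has a cyano group in the meta position to C8. The cyano group and the carbons of the phenyl ring are unlabelled, and they appear unchanged on the right.

The product contains a ring of five atoms, which run O1, S3, C7, C6, C8 and back to O1. Setting its connections against the left side gives the whole change. C7-C6 is a new bond, so the methylene carbon is now bonded to the carbon with the methyl group. O1-C8 is a new bond, so the oxygen is now bonded to the carbon with the phenyl ring. C7-S3 drops to a single bond. C6-C8 drops to a double bond, and that double bond stands in the ring with the methyl group and the phenyl ring still on its two carbons. S3-O1 is drawn as a single bond on both sides. Neither formal charge appears in the product as drawn.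

The drawn change belongs to a single step, and at the saddle point the reacting atoms form a ring of five atoms. The remaining question is the height of the barrier.

Energies are electronic, at B3LYP-D3(BJ)/def2-SVP; the barrier is counted from the complex of the two partners; each number in a solvent rests on single points at the gas-phase geometries and is set against the gas phase; 0.5 kcal/mol or less counts as about the same.

The calculation gives this step a barrier of 20.0 kcal/mol in the gas phase.

With the conductor-like model, acetonitrile leaves the barrier unchanged to the tenth of a kcal/mol; toluene leaves it unchanged to the tenth of a kcal/mol: both count as about the same as in the gas phase.

With SMD, acetonitrile lowers the barrier by 0.8 kcal/mol; toluene lowers it by 0.6 kcal/mol.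

Between the conductor-like model and SMD the barrier differs most for acetonitrile: by 0.8 kcal/mol, SMD's being the lower.

By charge is meant the IAO charge.

The labelled atoms are C7, S3 and O1 of the chain and C6 and C8 of the triple bond as drawn: C7-C6 and O1-C8 form, C7-S3 drops to a single bond, and C6-C8 drops to a double bond.

At the transition state the labelled atoms bear 0.42 e less charge, signs aside, than at the reactant end of the path.

Take 100 steps computed alike whose labelled atoms bear over 0.10 e less charge, signs aside, at the transition state: acetonitrile in the conductor-like model lowers the barrier in 30 of them, leaves it about the same in 35 and raises it in 35; this step is among the 35 with about the same barrier; in SMD acetonitrile lowers this step's barrier. This step's gas-phase barrier is better taken from ωB97M-V/def2-TZVP, which on the same geometries gives 27.3 kcal/mol.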